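Student: How close can someone get to the barrier and the transition-state geometry of this aminomethyl shift from the drawn structures alone?

Begin with what the forecaster could see, and what not. It had the two structures, `N[CH2:7][CH2:1][N:8]=[O:5]` and `N[CH2:7][N+:8]([O-:5])=[CH2:1]`, the list of bonds that change, and the method to be used. It had no energy, no length and no bond order from the calculation.

The drawing itself says this. C7 carries the amino group and is joined to C1, which in turn is joined to the nitroso nitrogen N8. In the product C7 sits on N8. C7-N8 forms and C1-C7 breaks. The atoms C1, C7 and N8 make up a ring of three atoms at the transition state. No hydrogen changes place.

Now the reasoning. The forecaster pictured the migrating carbon as bound partly to both of its neighbours within that ring. The forecaster reasoned that an alkyl shift on a neutral framework should be costly, since the lone pair on N8 would have to be turned into the new bond while the oxygen would take on a formal negative charge. The forecaster argued that the amino group next to the migrating carbon would ease the bridged arrangement. It thought the release of energy on the way to the product would pull the barrier down further. For the geometry, the forecaster pictured a bridge that would look symmetric, with both partial bonds expected to be stretched to the same length. The forecaster judged that the release of energy would move the saddle point only mildly toward the reactant side, so it guessed a central transition state.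

Then the calculation. At the saddle point it gives lengths of 2.22 Å for C7-N8 and 2.41 Å for C1-C7 at the transition state, and the vibration that carries the molecule across has a single imaginary frequency of 574i cm-1. For scale, the calculation gives C1-C7 at 1.54 Å at the reactant end of the path, and C7-N8 at 1.53 Å at the product end of the path. To say how far each bond has come, a convention is needed: the charges are IAO charges and the bond orders are of Wiberg's kind, in the IAO basis, at B3LYP-D3(BJ)/def2-SVP. By that count, C1-C7 has covered 72% of the way to its product bond order at the transition state, while C7-N8 has covered 25% of the way to its product bond order. On average, the two forming and breaking bonds have made 49% of their change in bond order on average. As for the course of the path, the path has a single stage.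

The energies need their convention as well: barriers are counted from the minimum at the reactant end of the path; unless something else is named they are given in electronic energy, in the gas phase, at M06-2X/def2-TZVP//B3LYP-D3(BJ)/def2-SVP. The calculation gives a 48.6 kcal/mol barrier in electronic energy above the minimum at the reactant end of the path at M06-2X/def2-TZVP//B3LYP-D3(BJ)/def2-SVP in the gas phase. Across the whole step it gives a reaction energy of -5.7 kcal/mol in electronic energy between the minima at the two ends of the path at M06-2X/def2-TZVP//B3LYP-D3(BJ)/def2-SVP in the gas phase.

Now the verdicts, guess by guess. On the height of the climb, the blind forecast of 48.0 kcal/mol for the barrier in electronic energy above the minimum at the reactant end of the path at M06-2X/def2-TZVP//B3LYP-D3(BJ)/def2-SVP in the gas phase came out 0.6 kcal/mol too low, which counts as a hit. On the place of the saddle point along the path, the blind forecast that the transition state would be central holds: this is a central transition state. On the new bond, the blind forecast of 1.95 Å for C7-N8 at the transition state came out 0.27 Å too short. On the bond that is given up, the forecast of 1.95 Å for C1-C7 came out 0.46 Å too short.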